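`C=CC[N+:9](=[CH2:2])[O-:4].C[C:5]1=[C:8](C)C(=O)OC1=O`

Two bonds have to be made, C2-C5 and O4-C8, and I read them off `C=CC[N+:9](=[CH2:2])[O-:4].C[C:5]1=[C:8](C)C(=O)OC1=O>>C=CC[N:9]1[CH2:2][C@@:5]2(C)C(=O)OC(=O)[C@@:8]2(C)[O:4]1`. I see no bond drawn as breaking. C2-N9 drops to a single bond. C5-C8 drops to a single bond.

I check the left side. N9 carries the positive charge and holds C2 by a double bond. O4 carries the negative charge and is bonded to N9. An allyl group is also bonded to N9. Its carbon-carbon double bond appears unchanged on the right side, so I set it aside. The other reactant is `C[C:5]1=[C:8](C)C(=O)OC1=O`. C5 and C8 are joined by a double bond, and each carries a methyl group. Both stand in a ring of five atoms, with two carbonyl carbons and a ring oxygen.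

Now the right side. N9, C2, C5, C8 and O4 make a new ring of five atoms. It shares C5-C8 with the old ring. N9 and O4 carry no formal charge there. C5 has four carbon neighbours: its methyl group, a carbonyl carbon, C8 and C2. C8 has its methyl group, a carbonyl carbon, C5 and O4.

As drawn, from left to right, this step is a 1,3-dipolar cycloaddition of a nitrone to an alkene.

I fix my terms now: unless the sentence names something else, read every energy as electronic energy at B3LYP-D3(BJ)/def2-SVP in the gas phase and every barrier as measured from the complex of the two partners. For the bonds, the bond orders are of Wiberg's kind, in the IAO basis.

I watch C2 and C5, then O4 and C8, on the climb. 25% of the way along the stretch of the path in which the bonds change, the electronic energy at B3LYP-D3(BJ)/def2-SVP in the gas phase lies 9.9 kcal/mol above the complex of the two partners; C2-C5 measures 2.46 Å (bond order 0.14), O4-C8 measures 2.28 Å (0.15).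

Where does the transition state lie? The transition state comes at 54% of the stretch of the path in which the bonds change. Judged by how far the bond changes have come at the transition state, 45% on average (under 40% early, over 60% late), the transition state is central; the per cent of the stretch says where it lies on the way, which is another measure. The reacting atoms form a ring of five atoms there. The shape is exo: the ring that holds C5 and C8 points away from N9.

How high does that saddle point stand? I get a 15.6 kcal/mol barrier in electronic energy above the complex of the two partners at B3LYP-D3(BJ)/def2-SVP in the gas phase. Beside it I place an 18.0 kcal/mol barrier in electronic energy above the complex of the two partners at ωB97M-V/def2-TZVP//B3LYP-D3(BJ)/def2-SVP in the gas phase. The path runs in one stage.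

I go on past the saddle point and look at C2 and O4 with their new partners. 96% of the way along the stretch of the path in which the bonds change, the electronic energy at B3LYP-D3(BJ)/def2-SVP in the gas phase lies 4.6 kcal/mol below the complex of the two partners; C2-C5 measures 1.63 Å (bond order 0.88), O4-C8 measures 1.60 Å (0.82). At 96% of that stretch the path is not yet at its end: the energy there lies 6.0 kcal/mol above the minimum at the product end of the path. The calculation gives a reaction energy of -10.6 kcal/mol in electronic energy between the minima at the two ends of the path at B3LYP-D3(BJ)/def2-SVP in the gas phase.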